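Which bonds have to be made and broken, between which labelled atoms, in `C[N+:9]([C-:1](c1ccccc1)[CH:6]=[CH2:5])=[CH2:7]>>C[N:9]1[C:1](c2ccccc2)=[CH:6][CH2:5][CH2:7]1`, and how high is the barrier of this step? As drawn, from left to right, this step is a 1,5-electrocyclisation of a C-vinyl azomethine ylide. One bond has to be made, C7-C5, and it joins the two methylene ends of the reactant. Nothing has to be broken outright, yet three bonds change their order: C1-C6 rises to a double bond, N9-C7 drops to a single bond, and C6-C5 drops to a single bond. The reactant is an open chain of five atoms in the sequence C7, N9, C1, C6, C5. C7 is a methylene group with a double bond to N9. N9 carries the positive formal charge and a methyl group, and a single bond links it to C1. C1 carries the negative formal charge and a phenyl group, and a single bond links it to C6. C6 bears one hydrogen and has a double bond to C5, the methylene end of the vinyl group. The molecule as a whole is neutral, with its two formal charges on neighbouring atoms. The methyl group on N9 and the phenyl group on C1 stay attached through the step, and none of their bonds stands among those that change. The product is a ring of five atoms, closed by the new bond C7-C5. It carries no formal charges: N9 now has three single bonds, and C1 bears the phenyl group on the new double bond to C6. Counted from the reactant at its lowest located minimum: electronic energies, gas phase, geometries from B3LYP-D3(BJ)/def2-SVP throughout. At B3LYP-D3(BJ)/def2-SVP this step's barrier is 10.5 kcal/mol, at B3LYP-D3(BJ)/def2-TZVP 10.9 kcal/mol: a move by +0.4 kcal/mol. Over 49 steps of the class, computed alike, that change has a median of +0.5 kcal/mol; its middle eight tenths run from +0.3 kcal/mol to +1.0 kcal/mol: this step lies inside that span. A small median move, +0.5 kcal/mol: what counts on a next step of this class computed alike is the allowance, 0.5 kcal/mol around the barrier at B3LYP-D3(BJ)/def2-SVP with the median added: it held in eight of ten or more of these steps. For this step the sum is 11.0 kcal/mol and the barrier at B3LYP-D3(BJ)/def2-TZVP 10.9 kcal/mol: 0.1 kcal/mol apart, within the allowance; without the median added the miss is 0.4 kcal/mol; this step is one of the 49 steps counted.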